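`CC(=O)[C:1]#[N+:4][N-:5]C.CCO[C:9](C)=[CH2:2]`

At one end of the first reactant, C1 carries an acetyl group and is triple-bonded to N4, which bears a formal positive charge. N5, bonded to N4, bears a formal negative charge and a methyl group. In the alkene, C9 carries a methyl group and an ethoxy group and is double-bonded to C2, a bare methylene end. The reaction as drawn is `CC(=O)[C:1]#[N+:4][N-:5]C.CCO[C:9](C)=[CH2:2]>>CCO[C@:9]1(C)[C:1](C(C)=O)=[N:4][N:5](C)[CH2:2]1`.

As drawn, from left to right, this step is a 1,3-dipolar cycloaddition of a nitrile imine to an alkene.

Two bonds form, C1-C9 and N5-C2. C9-C2 drops to a single bond, C1-N4 drops to a double bond, and the product holds a five-membered ring.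

The forecaster reasoned that the acetyl group makes C1 the electrophilic end of the dipole and that the ethoxy group places nucleophilic density on C2. It reasoned that joining C1 to C9 would be the mismatched orientation. It expected a quaternary centre at C9 to make the approach harder. The barrier should therefore stand above the low values of the matched case. The forecaster expected the reactive dipole and a closure free of any high-energy intermediate to keep the barrier in check. The forecaster reasoned that trading two pi bonds for two new sigma bonds should make the reaction energy strongly negative. It expected conjugation between the new carbon-nitrogen double bond and the ketone to add to that gain. It expected the quaternary centre and the ring to take back part of it.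

How high is the saddle point? The level is ωB97M-V/def2-TZVP//B3LYP-D3(BJ)/def2-SVP in the gas phase, the energies are given in electronic energy and a barrier is counted from the separated molecules, unless something else is named. The calculation gives a barrier of 15.8 kcal/mol at ωB97M-V/def2-TZVP//B3LYP-D3(BJ)/def2-SVP in the gas phase, in electronic energy, above the separated molecules. The blind forecast of 16.0 kcal/mol for the barrier in electronic energy above the separated molecules at ωB97M-V/def2-TZVP//B3LYP-D3(BJ)/def2-SVP in the gas phase was 0.2 kcal/mol too high, which counts as a hit.

The same saddle point can be counted in other kinds of energy. With zero-point energy the step shows a barrier of 16.7 kcal/mol at ωB97M-V/def2-TZVP//B3LYP-D3(BJ)/def2-SVP in the gas phase, in electronic energy with zero-point energy, above the separated molecules. Enthalpy brings a barrier of 16.2 kcal/mol at ωB97M-V/def2-TZVP//B3LYP-D3(BJ)/def2-SVP in the gas phase, in enthalpy, above the separated molecules. Next comes a barrier of 30.1 kcal/mol at ωB97M-V/def2-TZVP//B3LYP-D3(BJ)/def2-SVP in the gas phase, in free energy (harmonic, 1 atm), above the separated molecules. The treatment of low modes yields a barrier of 30.7 kcal/mol at ωB97M-V/def2-TZVP//B3LYP-D3(BJ)/def2-SVP in the gas phase, in free energy (low modes after Grimme, 1 atm), above the separated molecules.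

The standard state of a free energy for dissolved species is the reference concentration at which each species is counted. On that footing the harmonic treatment yields a barrier of 28.2 kcal/mol at ωB97M-V/def2-TZVP//B3LYP-D3(BJ)/def2-SVP in the gas phase, in free energy (harmonic, 1 M), above the separated molecules. The corresponding value with treated low modes is a barrier of 28.8 kcal/mol at ωB97M-V/def2-TZVP//B3LYP-D3(BJ)/def2-SVP in the gas phase, in free energy (low modes after Grimme, 1 M), above the separated molecules.

The geometries can also be kept while the level of theory changes. On the geometries optimised at B3LYP-D3(BJ)/def2-SVP, the saddle point's and those of the minima on both sides, the barrier in electronic energy above the separated molecules in the gas phase comes to 9.1 kcal/mol at B3LYP-D3(BJ)/def2-SVP, 15.3 kcal/mol at M06-2X/6-311+G(d,p), 17.9 kcal/mol at M06-2X/def2-TZVP and 15.8 kcal/mol at ωB97M-V/def2-TZVP. Set against B3LYP-D3(BJ)/def2-SVP, M06-2X/6-311+G(d,p)//B3LYP-D3(BJ)/def2-SVP raises the barrier, counted from the separated molecules, by 6.2 kcal/mol; both barriers are in electronic energy in the gas phase. Set against B3LYP-D3(BJ)/def2-SVP, M06-2X/def2-TZVP//B3LYP-D3(BJ)/def2-SVP raises the barrier, counted from the separated molecules, by 8.8 kcal/mol; both barriers are in electronic energy in the gas phase.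

Past the saddle point stands the product. The step has a reaction energy of -61.0 kcal/mol at ωB97M-V/def2-TZVP//B3LYP-D3(BJ)/def2-SVP in the gas phase, in electronic energy, between the minima at the two ends of the path. The calculation also has a reaction energy of -53.9 kcal/mol at B3LYP-D3(BJ)/def2-SVP in the gas phase, in electronic energy, between the minima at the two ends of the path. The two sides show a reaction energy of -65.7 kcal/mol at ωB97M-V/def2-TZVP//B3LYP-D3(BJ)/def2-SVP in the gas phase, in electronic energy, between the separate, relaxed molecules of the two sides. The blind forecast of -47.0 kcal/mol for the reaction energy in electronic energy between the separate, relaxed molecules of the two sides at ωB97M-V/def2-TZVP//B3LYP-D3(BJ)/def2-SVP in the gas phase was 18.7 kcal/mol too high.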